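The forecaster thought first of a small ring that should want to open. I retell its reasoning before I look at any number.

The reactant is `C[C:4](=O)[N:9](O)[C@@:3]1(C)N[CH2:5]1`. I read it off. C3 sits in a three-membered ring with C5 and a ring nitrogen. C3 also carries a methyl group and N9. N9 carries a hydroxyl group and the acetyl carbon C4. The product is `C[C:4](=O)[CH2:5]N/[C:3](C)=[N:9]/O`, an open chain.

Now I list the changes. C5-C3 breaks. C4-N9 breaks. C5-C4 forms. C3-N9 rises to a double bond. The four reacting atoms C5, C3, N9 and C4 make a ring of four at the transition state. I commit to that frame.

The forecaster reasoned that opening the small ring should release energy. It expected the new double bond next to the hydroxyl-bearing nitrogen to add to that drive. The forecaster pictured C4 as partly tetrahedral at the saddle point, where it would be bound both to N9 and to C5. It thought that C5 would be shared between two carbons there. The forecaster judged that a four-membered arrangement of this kind should give poor orbital overlap. It concluded that such a shift would be costly even with a strong drive behind it. The forecaster argued that the hydroxyl group and the ring nitrogen would ease the step only somewhat. From this it expected a high barrier. It expected C5-C3 to be stretched but not gone, and it expected C5-C4 to be only partly made. The forecaster reasoned that breaking and making would be roughly balanced, so it expected a central transition state.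

That is the expectation. Now I turn to the calculation, geometry before energy.

At the saddle point the calculation gives lengths of 1.84 Å for C5-C3 and 1.64 Å for C4-N9 and 2.00 Å for C5-C4 at the transition state. I want bond orders next, and I need a convention for them: the bond orders are of Wiberg's kind, in the IAO basis and the charges are IAO charges, at B3LYP-D3(BJ)/def2-SVP on the data set's geometries. The calculation gives C5-C3 with a bond order of 0.38 at the transition state and C5-C4 with a bond order of 0.46. For the bond between the acetyl carbon and nitrogen it gives C4-N9 with a bond order of 0.68, and for the bond that turns double it gives C3-N9 with a bond order of 1.13. On how far each has come: C5-C3 has made 60% of its change in bond order, and C4-N9 has made 43% of its change in bond order. For the new bond, C5-C4 has made 49% of its change in bond order. Over all of them, on average the three forming and breaking bonds stand at 51% of their change in bond order.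

I check the charges on the two carbons that meet. The calculation gives C5 with a charge of -0.26 e and C4 with a charge of 0.38 e.

Now the energies. The convention comes before them: what follows is electronic energy at B3LYP-D3/TZVP in the gas phase wherever nothing else is named, with each barrier counted from the reactant as the data set optimised it on its own. Bond orders and charges are ours, at B3LYP-D3(BJ)/def2-SVP on the geometries of the RGD1 data set; the energies are that set's own, at B3LYP-D3/TZVP; the set assigned the saddle point to this reaction with a trained classifier, and it reports no path followed from it at a DFT level. The data set lists this step in the opposite direction: the side told here as the reactant is the one that it lists as the product, and the barrier told here is counted from the data set's own energies of the saddle point and of that side.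

How high is the climb? The calculation gives a 66.3 kcal/mol barrier in electronic energy at B3LYP-D3/TZVP in the gas phase (above the reactant as the data set optimised it on its own). What does the step give back? The calculation gives a reaction energy in electronic energy at B3LYP-D3/TZVP in the gas phase (between the molecules of the two sides, each as the data set optimised it on its own) that comes to -19.2 kcal/mol. For the way back the calculation gives a reverse barrier in electronic energy at B3LYP-D3/TZVP in the gas phase (above the product as the data set optimised it on its own) that comes to 85.5 kcal/mol.

I go through the items one by one. On the position of the saddle point: the blind forecast that the transition state would be central holds: the transition state is central. On the breaking ring bond: the blind forecast of 2.10 Å for C5-C3 at the transition state was 0.26 Å too long. On the forming bond: the forecast of 2.20 Å for C5-C4 was 0.20 Å too long. On the barrier: the blind forecast of 40.0 kcal/mol for the barrier in electronic energy at B3LYP-D3/TZVP in the gas phase (above the reactant as the data set optimised it on its own) was 26.3 kcal/mol too low.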